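Student: What happens to the atoms along the path of `C[C:3]#[C:8][CH2:6][O:1][S@:9](=O)c1ccoc1>>C[C:3](=[C:8]=[CH2:6])[S:9](=O)(c1ccoc1)=[O:1]`?

Tutor: Begin with the ring of five atoms in which the bonds change: C3, C8, C6, O1 and S9. Walk round it in the reactant on the left. S9 carries O1, a second oxygen and a furan ring. O1 is joined to the methylene carbon C6, C6 to C8, and C8 by a triple bond to C3, which bears a methyl group. S9 and C3 are not joined, so the ring stands open there on the left.

Now the right-hand side. S9 is bonded to C3 and carries two oxygens, O1 among them, beside the same furan ring. C6 stands at the end of a chain of two double bonds, C3 to C8 and C8 to C6, and C3 keeps its methyl group. O1 and C6 are no longer joined. Reading the two sides against each other, C3-S9 forms and C6-O1 breaks. C3-C8 is drawn triple on the left and double on the right, C8-C6 is drawn single on the left and double on the right, and O1-S9 rises to a double bond.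

The step drawn here, read from left to right, is a [2,3] rearrangement of a propargyl sulfinate to an allenyl sulfone.

What the drawing leaves open is how the atoms get from one side to the other: how high the path climbs, where its summit stands, and how the two drawn changes are timed. Two conventions come in here. What follows is electronic energy at B3LYP-D3(BJ)/def2-SVP in the gas phase, with each barrier counted from the minimum at the reactant end of the path, wherever nothing else is named. By bond order is meant the Wiberg bond order in the IAO basis, by charge the IAO charge.

Look at the distance from S9 to C3 and at the bond from C6 to O1. 1% of the way along the stretch of the path in which the bonds change, the electronic energy at B3LYP-D3(BJ)/def2-SVP in the gas phase lies 20.6 kcal/mol above the minimum at the reactant end of the path; C3-S9 measures 2.57 Å (bond order 0.05), C6-O1 measures 1.46 Å (0.91).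

How high is the saddle point between the two sides? The climb comes to a barrier of 33.5 kcal/mol above the minimum at the reactant end of the path, in electronic energy at B3LYP-D3(BJ)/def2-SVP in the gas phase. Beside it stands a barrier of 28.7 kcal/mol above the minimum at the reactant end of the path, in electronic energy at ωB97M-V/def2-TZVP//B3LYP-D3(BJ)/def2-SVP in the gas phase.

Where on the path does the transition state lie? 47% of the stretch of the path in which the bonds change lies before the transition state. Early or late is judged here by the bond orders: on average the two forming and breaking bonds have come 54% of their way at the transition state (early under 40%, late over 60%), which makes it central; the place on the way, in per cent of the stretch, is a second measure.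

Do C3-S9 and C6-O1 change together or one after the other? Along the path C6-O1 lags behind C3-S9. At what point of the stretch has each of the two made half of its change? C3-S9 has made half of its change by 33% of the stretch of the path in which the bonds change, and C6-O1 has made half of its change by 57% of that stretch. The path has a single stage.

Take C3-S9 and C6-O1 again. 76% of the way along the stretch of the path in which the bonds change, the electronic energy at B3LYP-D3(BJ)/def2-SVP in the gas phase lies 24.0 kcal/mol above the minimum at the reactant end of the path; C3-S9 measures 1.91 Å (bond order 0.66), C6-O1 measures 2.13 Å (0.18). At 76% of that stretch the path is not yet at its end: the energy there lies 24.8 kcal/mol above the minimum at the product end of the path. The calculation finds a reaction energy of -0.8 kcal/mol between the minima at the two ends of the path, in electronic energy at B3LYP-D3(BJ)/def2-SVP in the gas phase. A basis as small as def2-SVP describes oxidised sulfur poorly. On the same geometries the more reliable ωB97M-V/def2-TZVP gives this step a reaction energy of -13.0 kcal/mol.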